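Six atoms make up the ring in which the bonds change at the saddle point of the reaction `C[C:3]([CH:6]=[CH2:5])=[CH2:9].O=C[C:8](F)=[CH2:7]>>C[C:3]1=[CH:6][CH2:5][CH2:7][C@:8](F)(C=O)[CH2:9]1`. The step drawn here, read from left to right, is a Diels-Alder reaction. The diene `[CH2:5]=[CH:6][C:3](=[CH2:9])C` holds its two double bonds at C3-C9 and C5-C6, and a methyl group stands on C3. The dienophile `[CH2:7]=[C:8](F)C=O` holds its double bond at C7-C8, and C8 carries fluorine and the formyl group. Read around the ring, the reacting atoms are C5, C6, C3, C9, C8 and C7. Two new bonds close it: C5-C7 forms, and C9-C8 forms. C3-C9, C5-C6 and C7-C8 each drop to a single bond, and C6-C3 rises to a double bond. In the product `C[C:3]1=[CH:6][CH2:5][CH2:7][C@:8](F)(C=O)[CH2:9]1`, C8 still bears the fluorine and the formyl group. The transition state treated here is endo, with the formyl C=O s-cis to the C7-C8 double bond.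

The saddle point and the minima on both sides were optimised at B3LYP-D3(BJ)/def2-SVP, and every other level is a single point on those structures. How high is the barrier at the level of the optimisation? What does each other level give for the same saddle point, and how far does each value stand from the first one? The level is B3LYP-D3(BJ)/def2-SVP in the gas phase, the energies are given in electronic energy and a barrier is counted from the separated molecules, unless something else is named. For this step the calculation finds an 8.5 kcal/mol barrier above the separated molecules, in electronic energy at B3LYP-D3(BJ)/def2-SVP in the gas phase.

The next single point keeps the functional and the basis set and leaves the dispersion term out. It yields a 17.3 kcal/mol barrier above the separated molecules, in electronic energy at B3LYP/def2-SVP//B3LYP-D3(BJ)/def2-SVP in the gas phase. Then the basis set is exchanged, while the functional and the dispersion term stay in place. On the same geometries, the exchanged basis set brings an 8.0 kcal/mol barrier above the separated molecules, in electronic energy at B3LYP-D3(BJ)/6-31G(d)//B3LYP-D3(BJ)/def2-SVP in the gas phase. Another functional with another basis set comes next, and it shows a 13.8 kcal/mol barrier above the separated molecules, in electronic energy at M06-2X/6-311+G(d,p)//B3LYP-D3(BJ)/def2-SVP in the gas phase. The remaining level goes back to the basis set of the optimisation with a further functional, and on the same geometries the calculation arrives at a 13.2 kcal/mol barrier above the separated molecules, in electronic energy at ωB97X-D/def2-SVP//B3LYP-D3(BJ)/def2-SVP in the gas phase.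

Now the whole step, from the reactants to the product, in the same sequence of levels. The level of the optimisation yields a reaction energy that comes to -48.2 kcal/mol between the separate, relaxed molecules of the two sides, in electronic energy at B3LYP-D3(BJ)/def2-SVP in the gas phase. With the dispersion term left out, the same geometries bring a reaction energy that comes to -41.5 kcal/mol between the separate, relaxed molecules of the two sides, in electronic energy at B3LYP/def2-SVP//B3LYP-D3(BJ)/def2-SVP in the gas phase. The exchanged basis set shows a reaction energy that comes to -48.2 kcal/mol between the separate, relaxed molecules of the two sides, in electronic energy at B3LYP-D3(BJ)/6-31G(d)//B3LYP-D3(BJ)/def2-SVP in the gas phase. The next functional comes to a reaction energy that comes to -50.3 kcal/mol between the separate, relaxed molecules of the two sides, in electronic energy at M06-2X/6-311+G(d,p)//B3LYP-D3(BJ)/def2-SVP in the gas phase. The last one comes to a reaction energy that comes to -55.5 kcal/mol between the separate, relaxed molecules of the two sides, in electronic energy at ωB97X-D/def2-SVP//B3LYP-D3(BJ)/def2-SVP in the gas phase.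

What remains is the distance of each barrier from the value at the level of the optimisation. The dispersion term is a matter of its own: at B3LYP-D3(BJ)/def2-SVP, in electronic energy, the D3(BJ) dispersion term lowers the barrier, counted from the separated molecules, by 8.8 kcal/mol. For the exchanged basis set, with B3LYP-D3(BJ)/def2-SVP as the reference, B3LYP-D3(BJ)/6-31G(d)//B3LYP-D3(BJ)/def2-SVP moves the barrier, counted from the separated molecules, by no more than 0.5 kcal/mol, in electronic energy in the gas phase: the two values count as about the same. For the next of the levels, with B3LYP-D3(BJ)/def2-SVP as the reference, M06-2X/6-311+G(d,p)//B3LYP-D3(BJ)/def2-SVP gives a barrier, counted from the separated molecules, that is 5.3 kcal/mol higher, in electronic energy in the gas phase. For the last of them, with B3LYP-D3(BJ)/def2-SVP as the reference, ωB97X-D/def2-SVP//B3LYP-D3(BJ)/def2-SVP gives a barrier, counted from the separated molecules, that is 4.7 kcal/mol higher, in electronic energy in the gas phase.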